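Start with what the drawing shows, since nothing else can yet be trusted: `C[C:8]#[CH:7].c1ccc2c(c1)O[B:3]([Cl:2])O2>>C/[C:8](=[CH:7]/[Cl:2])[B:3]1Oc2ccccc2O1`. On the alkyne, C8 carries the methyl group and C7 carries a hydrogen. B3 carries Cl2 and two oxygens. Those oxygens belong to a five-membered ring fused to a benzene ring.

What has to change between the two sides? Two bonds form, C8-B3 and C7-Cl2, and one breaks, B3-Cl2. C8 and C7 stay bonded, by a double bond in the product, with boron on the carbon that bears the methyl group and chlorine on the carbon that bears the hydrogen.

As drawn, from left to right, this step is a haloboration of an alkyne, boron and the halogen adding to one side over four centres.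

A sceptic has two questions here. How high is the saddle point between these two ends? And when someone quotes "the barrier", which kind of energy do they mean, and does the answer depend on it?

No number means anything until its convention is fixed. The setting, unless another is named: electronic energy, ωB97M-V/def2-TZVP//B3LYP-D3(BJ)/def2-SVP, the gas phase, with a barrier measured from the separated molecules. On that footing the step has a barrier of 31.5 kcal/mol above the separated molecules, in electronic energy at ωB97M-V/def2-TZVP//B3LYP-D3(BJ)/def2-SVP in the gas phase.

Is the bare electronic figure enough? The vibrations have to be asked about next. With zero-point energy included, the step shows a barrier of 31.8 kcal/mol above the separated molecules, in electronic energy with zero-point energy at ωB97M-V/def2-TZVP//B3LYP-D3(BJ)/def2-SVP in the gas phase.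

The enthalpy of activation is the heat content of the saddle point minus that of the separated molecules, with vibrational and thermal energy counted. The calculation places it as a barrier of 31.4 kcal/mol above the separated molecules, in enthalpy at ωB97M-V/def2-TZVP//B3LYP-D3(BJ)/def2-SVP in the gas phase. Going from electronic energy to enthalpy at B3LYP-D3(BJ)/def2-SVP in the gas phase moves the barrier, counted from the separated molecules, by 0.1 kcal/mol: the two values count as about the same.

What happens once free energy is the quantity asked about? The step then has a barrier of 42.6 kcal/mol above the separated molecules, in free energy (harmonic, 1 atm) at ωB97M-V/def2-TZVP//B3LYP-D3(BJ)/def2-SVP in the gas phase. Going from electronic energy to free energy (harmonic, 1 atm) at B3LYP-D3(BJ)/def2-SVP in the gas phase raises the barrier, counted from the separated molecules, by 11.1 kcal/mol.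

Does the treatment of the low modes matter? Handling them after Grimme, the step shows a barrier of 43.1 kcal/mol above the separated molecules, in free energy (low modes after Grimme, 1 atm) at ωB97M-V/def2-TZVP//B3LYP-D3(BJ)/def2-SVP in the gas phase.

The standard state is the remaining question. Counted per mole and litre, the harmonic treatment yields a barrier of 40.8 kcal/mol above the separated molecules, in free energy (harmonic, 1 M) at ωB97M-V/def2-TZVP//B3LYP-D3(BJ)/def2-SVP in the gas phase. The same standard state with Grimme's low modes yields a barrier of 41.2 kcal/mol above the separated molecules, in free energy (low modes after Grimme, 1 M) at ωB97M-V/def2-TZVP//B3LYP-D3(BJ)/def2-SVP in the gas phase.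

Where does the step lead?

The path shows a -12.4 kcal/mol reaction energy between the minima at the two ends of the path, in electronic energy at B3LYP-D3(BJ)/def2-SVP in the gas phase.

The calculation gives a -10.7 kcal/mol reaction energy between the minima at the two ends of the path, in electronic energy at ωB97M-V/def2-TZVP//B3LYP-D3(BJ)/def2-SVP in the gas phase.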